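How do I follow this azide and this alkyne, bond by bond, from two separate molecules to the single ring compound on the right of the arrow?

Good question, and the patient way is to start at the reactant end, with the structures as drawn. On the left stand the azide `Clc1cccc([N:8]=[N+:2]=[N-:1])c1` and the alkyne `c1coc([C:9]#[CH:3])c1`, and the whole step is `Clc1cccc([N:8]=[N+:2]=[N-:1])c1.c1coc([C:9]#[CH:3])c1>>Clc1cccc(-[n:8]2[n:2][n:1][cH:3][c:9]2-c2ccco2)c1`.

The step drawn here, read from left to right, is a 1,3-dipolar cycloaddition of an azide to an alkyne.

Read the azide atom by atom. N8 carries the benzene ring with its chlorine and is joined to N2, and N2 is joined to the end atom N1. Now read the alkyne the same way. C9 carries a five-membered ring with one oxygen in it, and C9 is joined by a triple bond to C3, which carries the hydrogen.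

On the right of the arrow, N8, N2, N1, C3 and C9 make up a new five-membered ring. Two bonds form to close it: N8-C9 and N1-C3. N8 keeps the chlorinated benzene ring and C9 keeps the oxygen ring, so these two groups stand on neighbouring atoms of the new ring. C3 keeps its hydrogen. The atoms N2 and N1 stay bonded to each other inside the ring.

Two things are open, and we take each one where the path reaches it. To read the numbers we need two conventions. Unless something else is named, an energy here is an electronic energy at B3LYP-D3(BJ)/def2-SVP in the gas phase and a barrier is counted from the complex of the two partners. Bond orders are Wiberg bond orders in the IAO basis.

We walk forward now. Watch the pair N1, C3 and the pair N8, C9: at 26% of the stretch of the path in which the bonds change, the electronic energy at B3LYP-D3(BJ)/def2-SVP in the gas phase is 20.9 kcal/mol above the complex of the two partners, with N8-C9 at 2.34 Å (bond order 0.19), N1-C3 at 2.07 Å (0.35).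

Where does the transition state lie? The transition state is reached at 27% of the stretch of the path in which the bonds change.

And how early or late is that? Early or late is judged here by the bond orders: on average the two forming bonds have come 22% of their way at the transition state (early under 40%, late over 60%), which makes it early; the place on the way, in per cent of the stretch, is a second measure.

How high is the climb to that saddle point? The calculation finds a barrier that comes to 20.9 kcal/mol above the complex of the two partners, in electronic energy at B3LYP-D3(BJ)/def2-SVP in the gas phase. Beside it stands a barrier that comes to 25.5 kcal/mol above the complex of the two partners, in electronic energy at ωB97M-V/def2-TZVP//B3LYP-D3(BJ)/def2-SVP in the gas phase.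

Do the two new bonds change together or one after the other? Along the path N8-C9 lags behind N1-C3.

At which places on the stretch do they reach the middle of their change? N1-C3 reaches half of its change at 43% of the stretch of the path in which the bonds change, and N8-C9 reaches half of its change at 63% of that stretch.

Along the path the bonds change in one stage.

Keep your eye on N8-C9 and N1-C3: at 73% of the stretch of the path in which the bonds change, the electronic energy at B3LYP-D3(BJ)/def2-SVP in the gas phase is 15.5 kcal/mol below the complex of the two partners, with N8-C9 at 1.86 Å (bond order 0.76), N1-C3 at 1.43 Å (1.17).

The point at 73% of that stretch is not the path's end: its energy stands 45.2 kcal/mol above the minimum at the product end of the path. In the calculation, the whole step has a -60.7 kcal/mol reaction energy between the minima at the two ends of the path, in electronic energy at B3LYP-D3(BJ)/def2-SVP in the gas phase.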